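`CC(=O)Oc1cccc(-[n:1]2[n:6][c:7](C)[o:9][c:4]2=O)c1`

The reactant is built around a five-membered ring. N1 bears an aryl ring that carries an acetate ester group, C7 bears a methyl group, and C4 bears a carbonyl oxygen. N1 is bonded to N6 and C4, N6 is doubly bonded to C7, and O9 links C7 to C4.

The step as drawn: `CC(=O)Oc1cccc(-[n:1]2[n:6][c:7](C)[o:9][c:4]2=O)c1>>CC(=O)Oc1cccc([N-:1][N+:6]#[C:7]C)c1.O=[C:4]=[O:9]`

As drawn, from left to right, this step is a loss of carbon dioxide from a 1,3,4-oxadiazol-2(3H)-one to a nitrile imine.

Two bonds break, C7-O9 and N1-C4. C4 leaves with O9 and its carbonyl oxygen as carbon dioxide. N1, N6 and C7 stay joined in the other fragment, with the aryl group on N1 and the methyl group on C7.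

From these structures the forecaster reasoned that the fragment left behind would be a high-energy dipole. The step should then run strongly uphill, and the transition state should lie well toward the products. The forecaster pictured a concerted passage through a single transition state, with no intermediate on the way. It reasoned that C7-O9 would be the weaker bond, since the neighbouring double bond could slide toward a triple bond as O9 departed. The forecaster expected O9 to end up in a carboxylate-like fragment able to accept the electrons. The forecaster thought that N1 would donate into the carbonyl and so strengthen N1-C4. That bond should stay nearly intact until C7-O9 had largely let go. The forecaster assumed that the cost of unravelling a conjugated ring would set the barrier.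

Now to the path itself, from the reactant end. Unless something else is named, an energy here is an electronic energy at B3LYP-D3(BJ)/def2-SVP in the gas phase, and a barrier is counted from the minimum at the reactant end of the path. The bond orders are of Wiberg's kind, in the IAO basis and the charges are IAO charges. Take the ring bonds C7-O9 and N1-C4: at 1% of the stretch of the path in which the bonds change the electronic energy at B3LYP-D3(BJ)/def2-SVP in the gas phase is 8.4 kcal/mol above the minimum at the reactant end of the path, with C7-O9 at 1.48 Å (bond order 0.97), N1-C4 at 1.41 Å (1.08).

Where does the transition state lie? The transition state lies at 53% of the stretch of the path in which the bonds change. As for its place, the blind forecast that the transition state would be late holds: judged by how far the bond changes have come, the transition state is late.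

How high is it? The climb comes out as a barrier of 53.3 kcal/mol in electronic energy above the minimum at the reactant end of the path at B3LYP-D3(BJ)/def2-SVP in the gas phase. The same saddle point gives a barrier of 58.8 kcal/mol in electronic energy above the minimum at the reactant end of the path at ωB97M-V/def2-TZVP//B3LYP-D3(BJ)/def2-SVP in the gas phase. The blind forecast of 39.0 kcal/mol for the barrier in electronic energy above the minimum at the reactant end of the path at B3LYP-D3(BJ)/def2-SVP in the gas phase lies 14.3 kcal/mol under the calculated value.

How many stages does the path have? The blind forecast that the path would run in one stage holds: the path has a single stage.

Do C7-O9 and N1-C4 change together or one after the other? C7-O9 is half changed at 29% of the stretch of the path in which the bonds change, and N1-C4 is half changed at 51% of that stretch. At the transition state, N1-C4 is less advanced than C7-O9. On the sequence of the two, the blind forecast that C7-O9 would change before N1-C4 along the path has the numbers leaning in its favour: they put C7-O9 ahead, though not by enough on every measure for a firm call.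

Turn again to C7-O9 and N1-C4: at 97% of the stretch of the path in which the bonds change the electronic energy at B3LYP-D3(BJ)/def2-SVP in the gas phase is 44.9 kcal/mol above the minimum at the reactant end of the path, with C7-O9 at 2.76 Å (bond order 0.01), N1-C4 at 2.22 Å (0.14).

The point at 97% of that stretch is not the path's end: its energy stands 7.8 kcal/mol above the minimum at the product end of the path. The calculation gives a 37.1 kcal/mol reaction energy in electronic energy between the minima at the two ends of the path at B3LYP-D3(BJ)/def2-SVP in the gas phase.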